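In `COC(=O)[c:8]1[n:1][n:4][n:7](-c2ccc(C(C)=O)cc2)[n:5]1>>COC(=O)[C:8]#[N+:5][N-:7]c1ccc(C(C)=O)cc1.[N:1]#[N:4]` two bonds have to break, C8-N1 and N7-N4, and no bond forms between atoms that were apart. Note to self on the starting molecule: it is one neutral five-membered ring made of a single carbon and four nitrogens, with no formal charges as drawn. The ring runs C8, N1, N4, N7, N5 and closes back on C8. C8 is the ring carbon, and a methyl ester group hangs on it, attached through the ester's carbonyl carbon. N7 sits between N4 and N5 and carries a phenyl ring, which has an acetyl group para to the attachment at N7. N1, N4 and N5 bear no substituent. C8 has the ester next to the two ring nitrogens N1 and N5, and the two broken bonds sit on either side of the N1 and N4 pair. That pair leaves as a molecule of dinitrogen, with N4-N1 drawn as a triple bond. The other product is an open chain with no ring left where the five atoms stood: C8-N5 is drawn as a triple bond, N5 now bears a formal positive charge, and N7 bears a formal negative charge. The numbers of 49 reactions of our own computing, each, as drawn, a loss of dinitrogen from a 2-substituted tetrazole to a nitrile imine, stand together on a card (a summary in numbers, counted over reactions of one class) of this reaction's class; these reactions all start from a 2,5-disubstituted tetrazole; they have 18 to 23 non-hydrogen atoms in all. Energies are electronic energies at ωB97M-V/def2-TZVP//B3LYP-D3(BJ)/def2-SVP in the gas phase; a barrier counts from the minimum at the reactant end of the path. From 44.8 kcal/mol to 52.0 kcal/mol run the middle eight tenths of the card's barriers; the median of all is 46.6 kcal/mol. For a member left out, the estimate by the others' median lies 1.6 kcal/mol from its calculated barrier on the mean; it comes within two kcal/mol for 76% of the members. Without this reaction in the count the card's median, its estimate, is 46.6 kcal/mol. The barrier that the calculation finds for this reaction is 43.5 kcal/mol. Of the card's barriers eight in ten fill a range, and this one lies under its lower end. Estimate and calculation lie 3.1 kcal/mol apart, the estimate too high; on the mean the card errs by 1.6 kcal/mol, so this miss is the larger. At the saddle point, C8-N1 measures 1.77 Å to 1.83 Å in eight of ten of the card's reactions, 1.78 Å by the card's estimate and 1.79 Å in the calculation; N7-N4 measures 2.16 Å to 2.34 Å in eight of ten of the card's reactions, 2.20 Å by the card's estimate and 2.37 Å in the calculation.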